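Question: for the rearrangement `CCOC(=O)[C@H:7]([CH:1]=[CH2:3])[O:9][C:4]#[N:8]>>CCOC(=O)/[CH:7]=[CH:1]/[CH2:3][N:8]=[C:4]=[O:9]`, how high is the barrier, and which numbers can go by that name?

Start from the structures as drawn. C7 carries three groups: the ethyl ester, the vinyl group made of C1 and C3, and the oxygen O9 of a cyanate, whose carbon C4 is triply bonded to the terminal nitrogen N8. C3 is an unsubstituted methylene end. The atoms O9, C4, N8, C3, C1 and C7 can close a ring of six atoms at the transition state, with the ester carbonyl turned s-cis to the forming C7-C1 double bond. In this one step N8-C3 forms and O9-C7 breaks. C7-C1 and C4-O9 rise to double bonds, C4-N8 drops to a double bond, and C1-C3 drops to a single bond. The product `CCOC(=O)/C=C/CN=C=O` is an isocyanate whose new double bond stands next to the ester carbonyl.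

The forecaster reasoned that the change from cyanate to isocyanate should release much energy by itself. It reasoned that the new double bond next to the ester would stabilise the product further. For the barrier, the forecaster thought that the nitrogen end should attack readily and that the allylic carbon-oxygen bond should give way easily. The forecaster judged that the ester would help the departure of oxygen from C7. It expected the s-cis shape to cost a little extra and added that to its estimate.

A convention comes before any energy: barriers are counted from the reactant at its lowest located minimum; unless something else is named they are given in electronic energy, in the gas phase, at ωB97M-V/def2-TZVP//B3LYP-D3(BJ)/def2-SVP. For the climb to the saddle point the calculation finds a barrier of 17.4 kcal/mol in electronic energy above the reactant at its lowest located minimum at ωB97M-V/def2-TZVP//B3LYP-D3(BJ)/def2-SVP in the gas phase. The blind forecast of 23.0 kcal/mol for the barrier in electronic energy above the reactant at its lowest located minimum at ωB97M-V/def2-TZVP//B3LYP-D3(BJ)/def2-SVP in the gas phase lies 5.6 kcal/mol over the calculated value. The two sides of the equation are separated by a reaction energy in electronic energy between the separate, relaxed molecules of the two sides at ωB97M-V/def2-TZVP//B3LYP-D3(BJ)/def2-SVP in the gas phase that comes to -32.7 kcal/mol. On this second quantity, the blind forecast of -30.0 kcal/mol for the reaction energy in electronic energy between the separate, relaxed molecules of the two sides at ωB97M-V/def2-TZVP//B3LYP-D3(BJ)/def2-SVP in the gas phase lies 2.7 kcal/mol over the calculated value.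

Now the same saddle point in other kinds of energy. With the vibrational ground level included, going from electronic energy to electronic energy with zero-point energy at B3LYP-D3(BJ)/def2-SVP in the gas phase moves the barrier, counted from the reactant at its lowest located minimum, by 0.9 kcal/mol, which counts as about the same. The enthalpy of activation is the difference in heat content between the saddle point and the reactant, that is, the electronic energy with zero-point and thermal contributions added on both sides. Here going from electronic energy to enthalpy at B3LYP-D3(BJ)/def2-SVP in the gas phase lowers the barrier, counted from the reactant at its lowest located minimum, by 1.3 kcal/mol, and the result is a barrier of 16.1 kcal/mol in enthalpy above the reactant at its lowest located minimum at ωB97M-V/def2-TZVP//B3LYP-D3(BJ)/def2-SVP in the gas phase. For the harmonic free energy, going from electronic energy to free energy (harmonic, 1 atm) at B3LYP-D3(BJ)/def2-SVP in the gas phase moves the barrier, counted from the reactant at its lowest located minimum, by 0.0 kcal/mol, which counts as about the same. Once the low modes are treated after Grimme, going from electronic energy to free energy (low modes after Grimme, 1 atm) at B3LYP-D3(BJ)/def2-SVP in the gas phase moves the barrier, counted from the reactant at its lowest located minimum, by 0.4 kcal/mol, which counts as about the same. With the standard state changed as well, the optimised structures yield a barrier of 17.0 kcal/mol in free energy (low modes after Grimme, 1 M) above the reactant at its lowest located minimum at ωB97M-V/def2-TZVP//B3LYP-D3(BJ)/def2-SVP in the gas phase.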